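`C/[N:3]=[N+:2](\C)[N-:6]c1ccccc1F.Br[C:7]#[CH:4]`

Two bonds have to be made in this step, N3-C7 and N6-C4, and none is broken: `C/[N:3]=[N+:2](\C)[N-:6]c1ccccc1F.Br[C:7]#[CH:4]>>C[N:3]1[N:2](C)[N:6](c2ccccc2F)[CH:4]=[C:7]1Br`. As drawn, from left to right, this step is a 1,3-dipolar cycloaddition of an azimine to an alkyne. In `C/[N:3]=[N+:2](\C)[N-:6]c1ccccc1F` three nitrogen atoms stand in a chain. N3 carries a methyl group and is joined to N2 by a double bond; N2 carries the other methyl group and the positive formal charge; N6, at the far end of the chain, carries the negative formal charge and the fluorophenyl ring, with the fluorine on the ring carbon next to the one bound to N6. In `[CH:4]#[C:7]Br` C7 carries the bromine atom, C4 carries the hydrogen atom, and the two are joined by a triple bond. The new bonds tie the ends of the chain to the alkyne carbons: the bromine-bearing C7 goes to N3 with its methyl group, and the hydrogen-bearing C4 goes to N6 with its fluorophenyl ring. A ring of five atoms, N3, N2, N6, C4 and C7, closes in `C[N:3]1[C:7](Br)=[CH:4][N:6](c2ccccc2F)[N:2]1C`. In that drawn structure N3-N2 drops to a single bond, C7-C4 is drawn as a double bond, and both formal charges are gone; each ring nitrogen now carries one substituent, methyl on N3 and N2 and the fluorophenyl ring on N6, and C7 keeps the bromine.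

Following this along the path needs two conventions. For the energies, barriers are counted from the complex of the two partners; unless something else is named they are given in electronic energy, in the gas phase, at B3LYP-D3(BJ)/def2-SVP. For the bonds, by bond order is meant the Wiberg bond order in the IAO basis, by charge the IAO charge. The atom pairs to watch are N3 with C7 and N6 with C4: 3% into the stretch of the path in which the bonds change, the electronic energy at B3LYP-D3(BJ)/def2-SVP in the gas phase stands at 9.1 kcal/mol above the complex of the two partners; N3-C7 is 2.57 Å long (bond order 0.07), N6-C4 is 2.56 Å long (0.06). How high is the transition state? The calculation finds a barrier of 17.1 kcal/mol in electronic energy above the complex of the two partners at B3LYP-D3(BJ)/def2-SVP in the gas phase. Beside it stands a barrier of 18.7 kcal/mol in electronic energy above the complex of the two partners at ωB97M-V/def2-TZVP//B3LYP-D3(BJ)/def2-SVP in the gas phase. Where on the path does it come? The transition state comes at 39% of the stretch of the path in which the bonds change. How far have the bond changes come there? Judged by how far the bond changes have come, the transition state is early. The path has a single stage. The same two atom pairs, N3 with C7 and N6 with C4, are the ones to read once more: 100% into the stretch of the path in which the bonds change, the electronic energy at B3LYP-D3(BJ)/def2-SVP in the gas phase stands at 35.0 kcal/mol below the complex of the two partners; N3-C7 is 1.45 Å long (bond order 1.06), N6-C4 is 1.56 Å long (0.93). At 100% of that stretch the path is not yet at its end: the energy there lies 11.9 kcal/mol above the minimum at the product end of the path. For the step as drawn, the calculation gives a reaction energy in electronic energy between the minima at the two ends of the path at B3LYP-D3(BJ)/def2-SVP in the gas phase that comes to -46.9 kcal/mol.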